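`C/[N+:1]([O-:6])=[CH:3]/C1CC1.C[C:7]#[CH:2]>>C[N:1]1[O:6][CH:2]=[C:7](C)[C@@H:3]1C1CC1`

`C/[N+:1]([O-:6])=[CH:3]/c1cccc(Cl)c1.C[C:7]#[CH:2]>>C[N:1]1[O:6][CH:2]=[C:7](C)[C@H:3]1c1cccc(Cl)c1`

The two reactions shown share their class: either one, taken from left to right as drawn, is a 1,3-dipolar cycloaddition of a nitrone to an alkyne.

Both the cyclopropyl member and the 3-chlorophenyl member have the same alkyne on the left-hand side, with a methyl group on C7 and a hydrogen on C2, joined by the triple bond C7-C2. Beside it stands a nitrone in which N1 carries a methyl group and O6, bears a positive formal charge, and is joined to C3 by a double bond; O6 bears a negative formal charge. On the right-hand side of each reaction stands one molecule, built around a ring of five atoms: N1, O6, C2, C7 and C3. This ring has two bonds that the left-hand side lacks, C3-C7 and O6-C2. The double bond C3-N1 drops to a single bond. The triple bond C7-C2 is gone, and a double bond joins these two atoms on the right-hand side. The formal charges on N1 and O6 are gone as well. The one changed group is the cyclopropyl group in the cyclopropyl member and the 3-chlorophenyl group in the 3-chlorophenyl member. On both sides of each reaction, this group is bonded directly to C3, an atom whose bonds change.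

What is compared throughout is the electronic reaction energy at B3LYP-D3(BJ)/def2-SVP; reactants and products keep their gas-phase structures, and the solvent model is applied to these in a single-point calculation; either member's reaction energy is a difference between the separate, relaxed molecules of the two sides: right-hand side less left-hand side; reaction energies are ranked with their signs, the more negative being the lower, and not ranked at 1.0 kcal/mol or less apart.

The cyclopropyl member's reaction energy in the gas phase amounts to -47.1 kcal/mol, the 3-chlorophenyl member's to -43.0 kcal/mol: the cyclopropyl member is lower in reaction energy by 4.1 kcal/mol.

In a conductor-like polarizable continuum model of toluene the reaction energy of the cyclopropyl member is -43.5 kcal/mol and that of the 3-chlorophenyl member -39.9 kcal/mol: a difference of 3.6 kcal/mol, and the cyclopropyl member lies lower.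

Run the 3-chlorophenyl member's reaction forwards and the cyclopropyl member's backwards, on paper: the energy of that exchange is the 3-chlorophenyl member's reaction energy less the cyclopropyl member's.

Putting the conductor-like model of toluene in place of the gas phase shifts the cyclopropyl member's reaction energy by +3.6 kcal/mol and the 3-chlorophenyl member's by +3.1 kcal/mol; the difference was +4.1 kcal/mol and becomes +3.6 kcal/mol: a change of 0.5 kcal/mol.

For 301 pairs from 307 reactions of the class, the median sizes are 2.9 kcal/mol for the shift of a reaction energy and 0.2 kcal/mol for the change of a difference; in eight pairs out of ten the change stays at 0.5 kcal/mol or less; ranking is possible in the gas phase for 193 pairs: in the conductor-like model of toluene the ranking comes out the same in 183, opposite in none, too close to call in 10; that count includes this pair.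

For a pair of the class that was not counted, take the difference as it stands in the gas phase and use that value in the conductor-like model of toluene: eight pairs out of ten stay within 0.5 kcal/mol; the lower member stays the lower in 183 of 193 pairs that can be ranked; the 0.2 kcal/mol of a difference compares with 2.9 kcal/mol for a reaction energy on its own: at least double; the counts compare one setting with the other and give no verdict on the continuum model.

This pair's own difference changes by 0.5 kcal/mol between the two settings, within the rule's 0.5 kcal/mol; the cyclopropyl member stays the lower member, in the gas phase and in the conductor-like model of toluene.

How often such an estimate holds was counted on some computed cases of the class; for further cases it may hold less often.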